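`C[C:8]1([C:1](=O)c2cccnc2)[CH:4]=[CH:7][CH:5]=[CH:9]1`

C1-C8 and C1-C4 are the two bonds at stake in `C[C:8]1([C:1](=O)c2cccnc2)[CH:4]=[CH:7][CH:5]=[CH:9]1>>C[C:8]1=[CH:9][CH:5]=[CH:7][C@H:4]1[C:1](=O)c1cccnc1`: C1-C8 breaks and C1-C4 forms. C1 is the carbonyl carbon, and it carries the pyridine ring on both sides of the arrow. On the left, C8 holds the methyl group and C1. On the right, C8 keeps the methyl group, while C4 holds C1 and a hydrogen. C4 and C8 are neighbours in the five-membered ring, so the carbonyl carbon has to pass from one ring carbon to the next. The ring's double bonds change place as well: C8-C9 rises to a double bond and C7-C5 rises to a double bond, whereas C4-C7 drops to a single bond and C5-C9 drops to a single bond.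

As drawn, from left to right, this step is a [1,5]-sigmatropic shift of an acyl group around a cyclopentadiene ring.

What has to be known before any energy means anything? First, where the structures come from. The saddle point and the minima on both sides were optimised at B3LYP-D3(BJ)/def2-SVP in gas phase, and every other level here is a single point on those geometries. For what comes next, unless the sentence names something else, read every energy as electronic energy at B3LYP-D3(BJ)/def2-SVP in the gas phase and every barrier as measured from the reactant at its lowest located minimum.

How high is the saddle point at the level that located it? The calculation arrives at a barrier of 26.8 kcal/mol in electronic energy above the reactant at its lowest located minimum at B3LYP-D3(BJ)/def2-SVP in the gas phase. What does another level make of that saddle point? Ask first of the level that keeps the name of the functional and changes the basis set. There the answer is a barrier of 26.7 kcal/mol in electronic energy above the reactant at its lowest located minimum at B3LYP/6-31G(d)//B3LYP-D3(BJ)/def2-SVP in the gas phase. Now a different functional on the original basis set: this one brings a barrier of 26.2 kcal/mol in electronic energy above the reactant at its lowest located minimum at PBE0-D3(BJ)/def2-SVP//B3LYP-D3(BJ)/def2-SVP in the gas phase. A third functional comes with a basis set of its own, and the computed value is a barrier of 29.1 kcal/mol in electronic energy above the reactant at its lowest located minimum at M06-2X/6-311+G(d,p)//B3LYP-D3(BJ)/def2-SVP in the gas phase. The remaining pair puts one functional on two basis sets. One member yields a barrier of 29.4 kcal/mol in electronic energy above the reactant at its lowest located minimum at ωB97X-D/def2-SVP//B3LYP-D3(BJ)/def2-SVP in the gas phase. The other member yields a barrier of 29.1 kcal/mol in electronic energy above the reactant at its lowest located minimum at ωB97X-D/def2-TZVP//B3LYP-D3(BJ)/def2-SVP in the gas phase.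

And the step as a whole, from one minimum to the other? The calculation assigns it a -4.6 kcal/mol reaction energy in electronic energy between the reactant and the product, each at its lowest located minimum at B3LYP-D3(BJ)/def2-SVP in the gas phase. Taking the levels in the same order, the next entry is a -4.9 kcal/mol reaction energy in electronic energy between the reactant and the product, each at its lowest located minimum at B3LYP/6-31G(d)//B3LYP-D3(BJ)/def2-SVP in the gas phase. Then comes a -4.8 kcal/mol reaction energy in electronic energy between the reactant and the product, each at its lowest located minimum at PBE0-D3(BJ)/def2-SVP//B3LYP-D3(BJ)/def2-SVP in the gas phase. The third functional brings a -3.4 kcal/mol reaction energy in electronic energy between the reactant and the product, each at its lowest located minimum at M06-2X/6-311+G(d,p)//B3LYP-D3(BJ)/def2-SVP in the gas phase. The final pair consists of a -4.7 kcal/mol reaction energy in electronic energy between the reactant and the product, each at its lowest located minimum at ωB97X-D/def2-SVP//B3LYP-D3(BJ)/def2-SVP in the gas phase and a -4.8 kcal/mol reaction energy in electronic energy between the reactant and the product, each at its lowest located minimum at ωB97X-D/def2-TZVP//B3LYP-D3(BJ)/def2-SVP in the gas phase.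

One question remains for the sceptic: how far does each barrier stand from the value at the level of the geometry? Begin again with the change of basis set. In electronic energy in the gas phase, the change from B3LYP-D3(BJ)/def2-SVP to B3LYP/6-31G(d)//B3LYP-D3(BJ)/def2-SVP moves the barrier, counted from the reactant at its lowest located minimum, by 0.1 kcal/mol: the two values count as about the same (this shift includes the effect of dropping the dispersion correction). Turning to the second functional, in electronic energy in the gas phase, the change from B3LYP-D3(BJ)/def2-SVP to PBE0-D3(BJ)/def2-SVP//B3LYP-D3(BJ)/def2-SVP moves the barrier, counted from the reactant at its lowest located minimum, by 0.6 kcal/mol: the two values count as about the same. For the third functional, in electronic energy in the gas phase, the change from B3LYP-D3(BJ)/def2-SVP to M06-2X/6-311+G(d,p)//B3LYP-D3(BJ)/def2-SVP raises the barrier, counted from the reactant at its lowest located minimum, by 2.3 kcal/mol. That leaves the final pair. In electronic energy in the gas phase, the change from B3LYP-D3(BJ)/def2-SVP to ωB97X-D/def2-SVP//B3LYP-D3(BJ)/def2-SVP raises the barrier, counted from the reactant at its lowest located minimum, by 2.6 kcal/mol. In electronic energy in the gas phase, the change from B3LYP-D3(BJ)/def2-SVP to ωB97X-D/def2-TZVP//B3LYP-D3(BJ)/def2-SVP raises the barrier, counted from the reactant at its lowest located minimum, by 2.3 kcal/mol.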